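`CC/[N:1]=[C:6](\C)[O:2][C:8](=O)C1OCCO1`

Let us start with what sits around the reacting atoms. N1 carries an ethyl group and is double-bonded to C6. C6 carries a methyl group and is singly bonded to O2. O2 is joined to the acyl carbon C8, which also bears a carbonyl oxygen and a carbon of a five-membered ring holding two oxygens. Let us write the step as drawn: `CC/[N:1]=[C:6](\C)[O:2][C:8](=O)C1OCCO1>>CC[N:1]([C:6](C)=[O:2])[C:8](=O)C1OCCO1`. The step drawn here, read from left to right, is a Mumm rearrangement. Comparing the two sides, N1-C8 forms and O2-C8 breaks, while C6-N1 drops to a single bond and C6-O2 rises to a double bond.

What might we look for before any numbers? The forecaster reasoned that the acyl group would move from O2 to N1 through a tight cyclic transition state. It judged that this tight ring would be the main cost of the climb, along with poor overlap between the nitrogen lone pair and the C8 carbonyl. The forecaster expected the step to run downhill. It reasoned that the nitrogen lone pair of the imide would spread over two carbonyl groups. It argued that the carbon-oxygen double bond gained at C6 should be stronger than the carbon-nitrogen double bond lost.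

Now the question for the board: how high is the climb, and what exactly do we mean by that number? For the energies, unless something else is named, barriers are counted from the reactant at its lowest located minimum and given in electronic energy, in the gas phase, at ωB97M-V/def2-TZVP//B3LYP-D3(BJ)/def2-SVP. We begin with the bare electronic energy, and for the saddle point the calculation gives a barrier that comes to 15.2 kcal/mol in electronic energy above the reactant at its lowest located minimum at ωB97M-V/def2-TZVP//B3LYP-D3(BJ)/def2-SVP in the gas phase. The blind forecast of 27.0 kcal/mol for the barrier in electronic energy above the reactant at its lowest located minimum at ωB97M-V/def2-TZVP//B3LYP-D3(BJ)/def2-SVP in the gas phase lies 11.8 kcal/mol over the calculated value.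

We keep the same saddle point and the same reactant, and we now change the kind of energy, one entry at a time. Next on the board stands a barrier that comes to 14.5 kcal/mol in electronic energy with zero-point energy above the reactant at its lowest located minimum at ωB97M-V/def2-TZVP//B3LYP-D3(BJ)/def2-SVP in the gas phase. The enthalpy of activation is the difference in enthalpy between the transition state and the reactant at a given temperature, with vibrational and thermal energy included. The enthalpy entry is a barrier that comes to 14.1 kcal/mol in enthalpy above the reactant at its lowest located minimum at ωB97M-V/def2-TZVP//B3LYP-D3(BJ)/def2-SVP in the gas phase. For free energy with harmonic modes, we write a barrier that comes to 16.3 kcal/mol in free energy (harmonic, 1 atm) above the reactant at its lowest located minimum at ωB97M-V/def2-TZVP//B3LYP-D3(BJ)/def2-SVP in the gas phase. Treating the low modes after Grimme, we get a barrier that comes to 15.4 kcal/mol in free energy (low modes after Grimme, 1 atm) above the reactant at its lowest located minimum at ωB97M-V/def2-TZVP//B3LYP-D3(BJ)/def2-SVP in the gas phase. Changing the standard state, we write a barrier that comes to 16.3 kcal/mol in free energy (harmonic, 1 M) above the reactant at its lowest located minimum at ωB97M-V/def2-TZVP//B3LYP-D3(BJ)/def2-SVP in the gas phase. For the low modes after Grimme, we then write a barrier that comes to 15.4 kcal/mol in free energy (low modes after Grimme, 1 M) above the reactant at its lowest located minimum at ωB97M-V/def2-TZVP//B3LYP-D3(BJ)/def2-SVP in the gas phase.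

That leaves the question of where the step leads. The path has a -17.8 kcal/mol reaction energy in electronic energy between the minima at the two ends of the path at ωB97M-V/def2-TZVP//B3LYP-D3(BJ)/def2-SVP in the gas phase. The same path has a -20.1 kcal/mol reaction energy in electronic energy between the minima at the two ends of the path at B3LYP-D3(BJ)/def2-SVP in the gas phase. We also have a -17.6 kcal/mol reaction energy in electronic energy between the reactant and the product, each at its lowest located minimum at ωB97M-V/def2-TZVP//B3LYP-D3(BJ)/def2-SVP in the gas phase. The blind forecast of -13.0 kcal/mol for the reaction energy in electronic energy between the reactant and the product, each at its lowest located minimum at ωB97M-V/def2-TZVP//B3LYP-D3(BJ)/def2-SVP in the gas phase lies 4.6 kcal/mol over the calculated value.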